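Take nothing on trust: which bonds form and which break? `C[C:10]1([C@@H:4](C)N)O[O:3]1>>C[C@H:10]1O[O:3][C@@:4]1(C)N` is the first reaction, and its labels can be checked atom by atom. Four bonds change. C10-H4 forms and C4-O3 forms. C4-H4 breaks and C10-O3 breaks. Two made, two unmade, and every one of them touches either C10 or C4.

Hold the claim against the left side, `C[C:10]1([C@@H:4](C)N)O[O:3]1`. C10 belongs to a ring of three atoms, a dioxirane: C10 itself, an unlabelled oxygen and O3, with the two oxygens bonded to each other. Outside the ring C10 carries a methyl group and the carbon C4. C4 carries a methyl group, an amino group and the hydrogen H4, and it is drawn as a stereocentre. Every bond in the molecule is single. Now the right side, `C[C@H:10]1O[O:3][C@@:4]1(C)N`. The former H4 stands on C10 and O3 stands on C4. The oxygen-oxygen bond is still drawn, the unlabelled oxygen still holds C10, and C10 is still joined to C4. The ring of the product counts four atoms, a dioxetane: C10, the unlabelled oxygen, O3 and C4. H4 and O3 have traded carbons, each crossing to the neighbour of the carbon it left. At the saddle point the reacting atoms C10, H4, C4 and O3 form a ring of four. New at the end are the four-membered peroxide ring, a stereocentre at C10 beside the one at C4, and a carbon, C4, that bears nitrogen and oxygen at once. Gone is the ring of three.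

`CCC#[C:11][C:7]#[N:8]>>CCC#[C:11][N+:8]#[C-:7]` is the second reaction, and the same check applies. Two bonds change as drawn. C11-N8 forms. C11-C7 breaks. The left side, `CCC#[C:11][C:7]#[N:8]`, is an open chain: an ethyl group, a carbon-carbon triple bond, and a cyano group. C11 is the alkyne carbon that holds the cyano carbon C7, and C7 is triply bonded to N8, the end of the chain. On the right side, `CCC#[C:11][N+:8]#[C-:7]`, C11 holds N8, and C7 is the end of the chain. The triple bond between C7 and N8 is drawn on both sides of the arrow. The product is an isocyanide, drawn with a positive formal charge on N8 and a negative one on C7, where the starting nitrile is drawn with none. At the saddle point the reacting atoms C11, C7 and N8 form a ring of three. The ethyl group and the alkyne stand untouched on both sides, all five hydrogens of the molecule among them.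

Where are the two alike, going by the drawings alone? In each the atoms left of the arrow are the atoms right of it, merely reconnected. In each the changing bonds gather on a few neighbouring atoms, and the rest of the skeleton is carried along: methyl groups and amino group in one case, ethyl group and alkyne in the other. The list of contrasts is long. The first reaction has oxygen, a ring on both sides, stereocentres and single bonds throughout; the second reaction has an open chain, two triple bonds, and formal charges that appear in its product. The first reaction exchanges two partners between two carbons, four bonds in all; the second reaction passes one carbon from one end of a two-atom group to the other end, two bonds in all. Read off the two arrows, in the first reaction a hydrogen is among the atoms whose bonds form or break, in the second reaction none is; both start from one molecule and end as one.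

The level is ωB97M-V/def2-TZVP on geometries from B3LYP-D3(BJ)/def2-SVP in the gas phase throughout; each barrier is counted from the minimum at the reactant end of the path. A frequency calculation at B3LYP-D3(BJ)/def2-SVP gives the zero-point and thermal terms; the temperature is 298.15 K. From electronic energy to free energy, the first reaction's barrier in kcal/mol reads 64.6 (electronic energy), 60.6 (zero-point energy added), 60.8 (enthalpy), 60.5 (free energy, harmonic, 1 atm), 60.3 (free energy, low modes after Grimme, 1 M). From electronic energy to free energy, the second reaction's barrier in kcal/mol reads 63.6 (electronic energy), 61.4 (zero-point energy added), 61.6 (enthalpy), 60.5 (free energy, harmonic, 1 atm), 61.0 (free energy, low modes after Grimme, 1 M). From 1 atm to 1 M neither free-energy barrier moves: in each reaction one species becomes one saddle point. The low modes' treatment after Grimme moves the first reaction's barrier by -0.2 and the second's by +0.5 kcal/mol in the last step, apart from the standard state.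

Setting the ring expansion beside the turned cyano group, the calculation finds that the two barriers lie within 1.0 kcal/mol of each other at both ends of the series, in electronic energy and in free energy (low modes after Grimme, 1 M). Zero-point energy shifts the first reaction's barrier by -4.0 and the second reaction's by -2.2 kcal/mol; 1.8 kcal/mol lies between the two steps, and the lower one is the first reaction's. Count the bonds to hydrogen off the drawings, three on each of two methyl groups, two on the amino group and one on the carbon next to the ring in the one molecule, five on the ethyl group in the other: the first reaction has nine modes above 2,500 cm-1 in the reactant and eight at the saddle point; the second has five and five; in both the first count equals the number of bonds to hydrogen atoms. With C4-H4 the bond to hydrogen that breaks in the ring expansion, of the two zero-point steps the modes above 2,500 cm-1 give -3.9 in the first reaction and 0.0 kcal/mol in the second, 3.9 kcal/mol apart, the lower in the first reaction; all other modes together give -0.1 in the first and -2.2 kcal/mol in the second. Set against other computed pairs of the same make, the zero-point step is the lower where a hydrogen is among the atoms whose bonds form or break, as in 79 of 100 pairs of this kind. The modes above 2,500 cm-1 are the stretches of the bonds to hydrogen; in the first reaction the hydrogen whose bond breaks has no such stretch at the saddle point, and that stretch's zero-point energy comes off the barrier. For the hydrogen that travels from one carbon to its neighbour, -4.0 kcal/mol is the first reaction's zero-point step; the 830 reactions from one molecule, where a hydrogen goes from carbon to carbon, have a median of -3.7, with the first tenth at -5.2 and the last at -2.7 kcal/mol: it lies between the two tenths. Where the cyano group swaps its point of attachment and C11, C7 and N8 are the reacting atoms, -2.2 kcal/mol is the second reaction's zero-point step; the 665 reactions from one molecule with no hydrogen among the atoms whose bonds form or break, whose changing bonds close a ring of three, have a median of -1.8, with the first tenth at -2.6 and the last at -1.0 kcal/mol: it lies between the two tenths.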